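What sits on and next to the reacting atoms in `O=C(C(F)(F)F)[C:4]([CH:8]=[C:9]=[O:1])=[O:5].C[CH:6]=[O:2]>>C[C@H:6]1[O:5][C:4](C(=O)C(F)(F)F)=[CH:8][C:9](=[O:1])[O:2]1`? C4 bears the carbonyl oxygen O5 and a trifluoroacetyl group. Its neighbour C8 carries one hydrogen and is bonded to C9, the ketene carbon, which holds O1. In the other molecule, C6 is an aldehyde carbon with a methyl group, and O2 is its oxygen. Two bonds form: O5-C6 and C9-O2. C4-C8 rises to a double bond. O5-C4 drops to a single bond, C8-C9 drops to a single bond, and C6-O2 drops to a single bond. The product holds a six-membered ring. The step drawn here, read from left to right, is a [4+2] cycloaddition of an alpha-oxoketene with a carbonyl compound to a 1,3-dioxin-4-one.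

How high should this climb be, judged from the structures alone? The forecaster reasoned that the trifluoroacetyl group and the cumulated carbonyl would make C9 highly electrophilic. The forecaster argued that the open approach to the ketene should keep the barrier down. The forecaster judged that the trifluoromethyl-bearing acyl group would stabilise a charge-separated transition state. And the energy of the whole step? The forecaster reasoned that a high-energy ketene should release energy on becoming a stabilised cyclic ester despite the lost carbonyl pi bond.

Which energy, and counted from where? What follows is electronic energy at ωB97M-V/def2-TZVP on geometries from B3LYP-D3(BJ)/def2-SVP in the gas phase wherever nothing else is named, with each barrier counted from the separated molecules. The saddle point then carries a 3.5 kcal/mol barrier in electronic energy above the separated molecules at ωB97M-V/def2-TZVP//B3LYP-D3(BJ)/def2-SVP in the gas phase. The blind forecast of 12.0 kcal/mol for the barrier in electronic energy above the separated molecules at ωB97M-V/def2-TZVP//B3LYP-D3(BJ)/def2-SVP in the gas phase was 8.5 kcal/mol too high.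

Is bare electronic energy the right quantity to trust? Nuclei keep vibrating even at the lowest level, and zero-point energy is the energy of that vibration. With zero-point energy, the saddle point shows a 5.5 kcal/mol barrier in electronic energy with zero-point energy above the separated molecules at ωB97M-V/def2-TZVP//B3LYP-D3(BJ)/def2-SVP in the gas phase. What of the heat terms? Enthalpy brings a 4.7 kcal/mol barrier in enthalpy above the separated molecules at ωB97M-V/def2-TZVP//B3LYP-D3(BJ)/def2-SVP in the gas phase. And free energy? The harmonic treatment returns a 17.9 kcal/mol barrier in free energy (harmonic, 1 atm) above the separated molecules at ωB97M-V/def2-TZVP//B3LYP-D3(BJ)/def2-SVP in the gas phase. How much hangs on the low modes? Their treatment after Grimme returns an 18.4 kcal/mol barrier in free energy (low modes after Grimme, 1 atm) above the separated molecules at ωB97M-V/def2-TZVP//B3LYP-D3(BJ)/def2-SVP in the gas phase. Does the standard state matter as well? The harmonic figure for the other state is a 16.0 kcal/mol barrier in free energy (harmonic, 1 M) above the separated molecules at ωB97M-V/def2-TZVP//B3LYP-D3(BJ)/def2-SVP in the gas phase. With the low modes after Grimme, that state gives a 16.5 kcal/mol barrier in free energy (low modes after Grimme, 1 M) above the separated molecules at ωB97M-V/def2-TZVP//B3LYP-D3(BJ)/def2-SVP in the gas phase.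

Where does the count begin? The two partners also form a complex at the reactant end of the path. Counted from it, the saddle point has an 8.8 kcal/mol barrier in electronic energy above the complex of the two partners at ωB97M-V/def2-TZVP//B3LYP-D3(BJ)/def2-SVP in the gas phase. The low-mode free energy from there is a 12.0 kcal/mol barrier in free energy (low modes after Grimme, 1 atm) above the complex of the two partners at ωB97M-V/def2-TZVP//B3LYP-D3(BJ)/def2-SVP in the gas phase.

Where does the step lead? The path ends with a reaction energy in electronic energy between the minima at the two ends of the path at ωB97M-V/def2-TZVP//B3LYP-D3(BJ)/def2-SVP in the gas phase that comes to -23.4 kcal/mol. The separate molecules show a reaction energy in electronic energy between the separate, relaxed molecules of the two sides at ωB97M-V/def2-TZVP//B3LYP-D3(BJ)/def2-SVP in the gas phase that comes to -31.0 kcal/mol. The blind forecast of -24.0 kcal/mol for the reaction energy in electronic energy between the separate, relaxed molecules of the two sides at ωB97M-V/def2-TZVP//B3LYP-D3(BJ)/def2-SVP in the gas phase was 7.0 kcal/mol too high.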